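Exam question: in `CC1[CH:8]=[CH:2]1.[H]/N=[CH:5]/[O:6]C>>[H]/N=[CH:5]/[CH:2]1C(C)[CH:8]1[O:6]C`, which bonds change, and how far and which way is the barrier of a step of this sort corrected?

The reacting atoms C2, C5, O6 and C8 make up a ring of four atoms at the saddle point. Sorted by what happens to the bonds, this step stands with steps that start from two molecules, from a public data set, recomputed at one level, in which likewise a carbon-carbon bond forms, a carbon-oxygen bond forms, a carbon-oxygen bond breaks and a carbon-carbon double bond becomes a single bond. Of a structure only the changing bonds, and which of them have an atom in common, decide on membership; 10 non-hydrogen atoms is the largest member's size.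

One partner is a methylcyclopropene, a three-membered ring of carbon atoms. C2 and C8 are its two doubly bonded carbons, and each of them bears one hydrogen. The third ring carbon bears the methyl group and one hydrogen. The other partner is methyl formimidate. Its C5 bears one hydrogen, O6 and a double bond to a nitrogen that carries one hydrogen, and O6 carries a methyl group.

C5-C2 forms, joining the imidate carbon to one of the doubly bonded ring carbons. C8-O6 forms at the other one. C5-O6 breaks, and C8-C2 drops to a single bond. The product is a cyclopropane: C2 now bears the imine carbon C5 and one hydrogen, C8 now bears the methoxy oxygen O6 and one hydrogen, and C5 bears C2, its hydrogen and the double bond to nitrogen.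

The two barriers told here count from the separated molecules; in this class two molecules meet at the saddle point; all at B3LYP-D3(BJ)/def2-SVP, geometries and harmonic frequencies too, as ideal gases at 298.15 K and 1 atm each. The Gibbs free energy of activation is the electronic barrier plus the changes in zero-point energy and thermal enthalpy, plus the entropy term, which is minus the temperature times the change in entropy. This step's barrier goes from 52.3 kcal/mol in electronic energy to 63.7 kcal/mol in free energy: by +11.4 kcal/mol. The entropy term alone comes to +12.1 kcal/mol: at the saddle point two molecules move as one unit, and free motion has turned into vibration. Counted over 170 of the class's steps, the correction has a median of +12.6 kcal/mol; the middle four fifths reach from +9.8 kcal/mol to +14.2 kcal/mol; the step told here lies inside that range. The rule to carry over: electronic barrier plus 12.6 kcal/mol gives the barrier in free energy, within 2.8 kcal/mol for at least four in five counted steps. Checked on this step itself: 64.9 kcal/mol from the rule, 63.7 kcal/mol from the calculation, a distance of 1.2 kcal/mol, inside the margin.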